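The bonds at stake in `c1cc([C:8](=[O:1])[SiH3:4])ccn1>>c1cc([C:8][O:1][SiH3:4])ccn1` are Si4-O1, which forms, and Si4-C8, which breaks. The step drawn here, read from left to right, is a 1,2-shift of silicon from carbon to oxygen in an acylsilane. The acylsilane on the left, `[O:1]=[C:8]([SiH3:4])c1ccncc1`, has C8 as its carbonyl carbon and O1 as its carbonyl oxygen, and Si4 is the silicon of a silyl group with three hydrogens. A pyridine ring is attached at C8 through the ring carbon opposite the ring nitrogen. In the molecule on the right, `[SiH3:4][O:1][C:8]c1ccncc1`, O1 is a bridging oxygen between C8 and Si4, and C8-O1 drops to a single bond. This product is a siloxycarbene. Its C8 is a carbene carbon with two bonds, one to O1 and one to the ring, and two nonbonding electrons. Each side is a single neutral molecule, and the two molecules are isomers. The class is one in which one molecule becomes another; the level is B3LYP-D3(BJ)/def2-SVP in the gas phase, for geometries and harmonic frequencies too; both reaction energies are taken between the reactant and the product, each at its lowest located minimum, the reactant side's energy being taken off the product side's. The correction of this step is -0.3 kcal/mol: its reaction energy is 33.5 kcal/mol in electronic energy and 33.2 kcal/mol with zero-point energy. Every vibration keeps some energy even at absolute zero, its zero-point energy; no molecule is gained or lost here, so the correction reflects stiffer or softer vibrations, not more or fewer of them. Taking every class together, over 14,077 computed steps in which one molecule becomes another, none larger than 26 non-hydrogen atoms, the correction has a median of 0.0 kcal/mol, and four in five lie between -0.9 kcal/mol and +1.8 kcal/mol; for any such step of a class not counted here the electronic reaction energy stands as the estimate; margin 1.8 kcal/mol. -0.7 kcal/mol is the median correction of 105 counted steps of this one class; four in five of them lie from -0.9 kcal/mol to -0.3 kcal/mol; this step lies at the upper end of that range. The finer rule puts the reaction energy with zero-point energy of a further step of the class at its electronic reaction energy less 0.7 kcal/mol, margin 0.4 kcal/mol, that range's farthest reach from its median; what the margin covers is the correction's spread, not the error of a reaction energy. Worked on this step, the rule by the count of molecules keeps 33.5 kcal/mol; computed: 33.2 kcal/mol; 0.3 kcal/mol apart, inside the count's margin of 1.8 kcal/mol. With the class known, 33.5 kcal/mol less 0.7 kcal/mol comes to 32.8 kcal/mol, which leaves 0.4 kcal/mol to the computed 33.2 kcal/mol, inside the class's margin of 0.4 kcal/mol; on this step the rule by the count of molecules is the closer of the two.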